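`CC(C)[N:6]=[N+:7]=[N-:4].C/[CH:1]=[CH:2]\[N+](=O)[O-]`

Look at the alkene `C/[CH:1]=[CH:2]\[N+](=O)[O-]` first: C2 carries the nitro group and C1 carries a methyl group. The azide carries its one variable group on N6. As drawn, the isopropyl reaction is `CC(C)[N:6]=[N+:7]=[N-:4].C/[CH:1]=[CH:2]\[N+](=O)[O-]>>CC(C)[N:6]1[N:7]=[N:4][C@H:2]([N+](=O)[O-])[C@@H:1]1C`, and the vinyl reaction is `C=C[N:6]=[N+:7]=[N-:4].C/[CH:1]=[CH:2]\[N+](=O)[O-]>>C=C[N:6]1[N:7]=[N:4][C@@H:2]([N+](=O)[O-])[C@H:1]1C`. Both azides meet the same alkene, and the same two bonds form: N6-C1 and N4-C2. C1-C2 and N6-N7 drop to single bonds, and the product has a five-membered ring. The group that changes, isopropyl in one case and vinyl in the other, sits directly on N6, an atom that takes on a new bond. Nothing else in the two drawings differs, apart from the handedness of the products, which is arbitrary because each reaction gives both enantiomers.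

What does swapping that one group do to the barrier? The forecaster reasoned that the filled orbital of the azide and the empty orbital of the alkene would decide the matter. It expected the isopropyl group to push electron density into the azide and raise that filled orbital. Nothing should be lost when that azide bends. The vinyl group was expected to release some electron density too, but its conjugation should be partly given up as the azide distorts. The forecaster also thought the filled orbital would be spread over the vinyl carbons. The forecaster concluded that the isopropyl member would have the lower barrier, and that a definite gap would separate the two.

Energies are given in electronic energy at ωB97M-V/def2-TZVP//B3LYP-D3(BJ)/def2-SVP in the gas phase, unless something else is named, and a barrier is counted from the separated molecules. As for the order of the two members, the blind forecast that the isopropyl member would have the lower barrier holds: the barrier in electronic energy above the separated molecules at ωB97M-V/def2-TZVP//B3LYP-D3(BJ)/def2-SVP in the gas phase for the isopropyl member, 16.6 kcal/mol, is lower than that for the vinyl member, 18.5 kcal/mol. The blind forecast of 2.0 kcal/mol for the gap by which the isopropyl member would lie below the other, both barriers taken in electronic energy above the separated molecules at ωB97M-V/def2-TZVP//B3LYP-D3(BJ)/def2-SVP in the gas phase, came out 0.1 kcal/mol too large, which counts as a hit. Between the two azides, the barrier in electronic energy above the separated molecules at ωB97M-V/def2-TZVP//B3LYP-D3(BJ)/def2-SVP in the gas phase of the isopropyl member lies 1.9 kcal/mol below that of the vinyl member.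

What do the two transition states look like? The bond to ask about is N6-C1, the new bond on the atom that carries the changed group, and then N4-C2, at the other end of the azide. Bond orders are Wiberg bond orders in the IAO basis, at B3LYP-D3(BJ)/def2-SVP. Setting the two members side by side, the two members are about the same in the mean share of their change in bond order that the two forming bonds have made, the share of its change in bond order that N6-C1 has made, the share of its change in bond order that N4-C2 has made and the synchronicity, all at the transition state. For the position along the path, the transition state is early in both members.

Then comes the end of the step, with the ring closed: the reaction energy in electronic energy between the separate, relaxed molecules of the two sides at ωB97M-V/def2-TZVP//B3LYP-D3(BJ)/def2-SVP in the gas phase for the vinyl member, -30.6 kcal/mol, and that for the isopropyl member, -30.0 kcal/mol, are about the same. Also from the stage where the geometries were made, the barrier in electronic energy above the separated molecules at B3LYP-D3(BJ)/def2-SVP in the gas phase for the vinyl member, 12.8 kcal/mol, is higher than that for the isopropyl member, 11.1 kcal/mol.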